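Start with what sits at the reacting atoms in `[CH2:8]=[N+:4]=[N-:3].CC(=O)c1ccc([C:1]#[CH:7])cc1>>CC(=O)c1ccc([C:1]2=[CH:7][N:3]=[N:4][CH2:8]2)cc1`. C8 carries two hydrogens and its bond to N4; C7, the alkyne end, carries one hydrogen; C1, the inner alkyne carbon, carries a benzene ring, and that ring has an acetyl group para to C1. As drawn, from left to right, this step is a 1,3-dipolar cycloaddition of a diazo compound to an alkyne.

The left-hand partner is diazomethane, a chain of three atoms, C8, N4 and N3, with a formal plus on N4 and a formal minus on N3. The right-hand partner is a terminal aryl alkyne with C1-C7 as its triple bond. Two bonds form: C8-C1 joins the carbon end of the diazo chain to the aryl-bearing alkyne carbon, and N3-C7 joins the end nitrogen to the alkyne carbon with the hydrogen. C8-N4 drops to a single bond, and C1-C7 drops from a triple to a double bond. In the product, C1, C7, N3, N4 and C8 make up a ring, C8 is a methylene carbon between N4 and C1, and N3 and N4 carry no formal charge.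

All barriers rest on electronic energies from B3LYP-D3(BJ)/def2-SVP; no structure was relaxed in a solvent model: each such model acts on the gas-phase geometries as they are; barriers are heights above the separated molecules. For this step a barrier of 14.2 kcal/mol in the gas phase stands beside one of 14.7 kcal/mol in a conductor-like polarizable continuum model of toluene; that makes a shift of +0.5 kcal/mol. Among the steps counted for the class, 739 in all, this change of medium moves the barrier by +1.0 kcal/mol in the median; +0.1 kcal/mol to +1.7 kcal/mol covers eight of ten steps; this step, itself counted, lies within that span. If a further step of this class is in question, add 1.0 kcal/mol to its barrier in the gas phase to estimate the one in the conductor-like model of toluene, plus or minus 0.9 kcal/mol, the span's greatest distance from the median; what the margin covers is the shift's spread among the counted steps, not a model's error; with 0.9 kcal/mol of margin on 1.0 kcal/mol, eight cases of ten share the sign of the shift, while its size runs from +0.1 kcal/mol to +1.7 kcal/mol: which way is settled, how far is not. On the present step 14.2 kcal/mol plus 1.0 kcal/mol comes out at 15.2 kcal/mol; the barrier computed in the conductor-like model of toluene is 14.7 kcal/mol, a distance of 0.5 kcal/mol, inside the margin; the barrier in the gas phase, left as it is, lies just as far from the value computed in the conductor-like model of toluene, 0.5 kcal/mol.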